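A: How high is the barrier for this step?

B: Take the drawing first. `[CuH:3]<-1<-2(<-[P:4](C)(C)c3c(cccc3)[P]2(C)C)<-[CH:2](Cn2c(n(c3nc(-c4c(cc(Cl)cc4)N)[nH]c3c2=O)C)=O)=[CH2:5]1>>[Cu:3]<-1(<-[P:4](c2c(cccc2)[P]1(C)C)(C)C)[C@@H:2]([CH3:5])Cn1c(=O)c2c(n(C)c1=O)nc(-c1ccc(cc1N)Cl)[nH]2`

A: What sits on the metal?

B: The ligands of Cu3 at the start include bis(dimethylphosphino)benzene. Both phosphorus atoms, P4 among them, sit on Cu3, and with two benzene carbons they close a five-membered ring around it. Hydrogen H3 sits on Cu3 as well, and so does the alkene C2-C5.

A: What does that alkene carry?

B: C5 is its terminal methylene. C2 carries a methylene tied to a ring nitrogen of a xanthine, and the five-membered ring of that xanthine bears an aminochlorophenyl group.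

A: Which atoms move?

B: In the drawing C5-H3 forms, and Cu3-H3 and Cu3-C5 break. The step is the shift of a hydride from copper to the end carbon of a bound alkene. In the end drawing, C5 is a methyl group on C2, and C2 is an alkyl carbon on Cu3.

A: Can copper land on the other alkene carbon instead?

B: The direction of addition was set by the drawing and not found by the calculation, and the direction with Cu3 on C5 is not told here.

A: Did any other part of the molecule get a trial?

B: No other reactive group of the molecule was tried.

A: And the spin state?

B: The complex was taken as a singlet throughout.

A: Then give me the shapes.

B: Energies and geometries were produced by OrbMol v2 (a neural network potential); OrbMol v2 imitates ωB97M-V/def2-TZVPD, and a small network trained at this level on similar steps corrected energies and geometries alike. On the metal side, take the hydrogen first. Cu3-H3 runs from 1.58 Å at the start to 1.60 Å at the transition state. At the saddle point Cu3-C5 comes to 2.08 Å; it is 2.15 Å at the start and 2.82 Å at the end.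

A: And the new bond?

B: C5-H3 passes from 1.65 Å in the transition state to 1.09 Å at the end. C2-C5 goes from 1.36 Å at the start to 1.43 Å at the saddle and to 1.53 Å at the end. Cu3-C2 is 1.99 Å at the end. Cu3-P4 is 2.24 Å in the transition state and 2.38 Å at the end.

A: Now my first question again: what about the energies?

B: Numbers mean gas-phase electronic energy, counted from the first minimum. The path passes through a saddle point 11.6 kcal/mol above the start. The barrier is that of a single initial conformer. The end lies 13.5 kcal/mol below the start.

A: And the return from the alkyl complex?

B: The alkyl complex faces an activation barrier of 25.1 kcal/mol for the way back.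

A: Does the moving hydrogen need a caution?

B: Zero-point energy is missing from the electronic energies, while a hydrogen moves in this step.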